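The forecaster could see the drawn structures, the list of bonds that change, and the level and medium asked for; it could see no number from the calculation. The reactant is `C[C@@H:5]1[C@H](C)[N:2]1[CH3:1]`, a three-membered ring of two carbons and one nitrogen, with a methyl group on each ring carbon and a methyl group on N2. With labels the step is `C[C@@H]1[N:2]([CH3:1])[C@@H:5]1C>>C[C@@H]1[N+:2]([CH2-:1])=[C:5]1C.[H][H]`. C1 is the carbon of the methyl group on nitrogen and C5 is a ring carbon joined to N2. C1-H1 breaks and C5-H5 breaks, and the new bond H5-H1 forms, so dihydrogen leaves. The reacting atoms C1, N2, C5, H5 and H1 form a ring of five atoms at the transition state. The other product is drawn as `[CH2-:1][N+:2]1=[C:5](C)[C@@H]1C`, with a formal negative charge on C1, a formal positive charge on N2 and a double bond from N2 to C5 inside the small ring.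

The forecaster reasoned that two strong bonds from carbon to hydrogen would have to be traded for a single bond between the hydrogens, with no outside reagent to help. It expected the hydrogens to have to travel toward each other while their old bonds were only partly broken. The forecaster judged that the charge-separated product with its double bond inside the small ring would be a very high-energy species. The transition state should therefore resemble the product. The forecaster thought that the lone pair on nitrogen could begin to delocalize toward C5 as H5 departs, and it expected this help to keep the barrier somewhat below the most extreme cases of its kind. For the geometry, it expected C1-H1 to be well stretched and H5-H1 to be already short.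

Geometry comes before energy. The calculation locates a saddle point with 0.89 Å for H5-H1 and 1.92 Å for C1-H1 and 1.74 Å for C5-H5 at the transition state. For reference, the starting geometry has C1-H1 at 1.11 Å at the reactant end of the path and C5-H5 at 1.10 Å, and the departing molecule ends with H5-H1 at 0.77 Å at the product end of the path. The saddle point carries a single imaginary frequency of 661i cm-1. In that mode, C1-H1 makes up 48% of the stretching of the three forming and breaking bonds in the imaginary mode, while C5-H5 makes up 44% of the stretching of the three forming and breaking bonds in the imaginary mode.

How far has each bond changed at this point? A convention is needed here: bond orders are Wiberg bond orders in the IAO basis and charges are IAO charges, at B3LYP-D3(BJ)/def2-SVP. The calculation gives H5-H1 with a bond order of 0.69 at the transition state, and the bond order of C1-H1 at the transition state, 0.24, and that of C5-H5, 0.26, are about the same. The two bonds at nitrogen respond as well, with N2-C1 with a bond order of 1.35 at the transition state and C5-N2 with a bond order of 1.20. By the calculation, the three forming and breaking bonds have made 73% of their change in bond order on average, and H5-H1, C1-H1 and C5-H5 are about equally far along at the transition state. As for the course of the reaction, the path has a single stage.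

The energies need their own convention: unless something else is named, an energy here is an electronic energy at ωB97M-V/def2-TZVP on geometries from B3LYP-D3(BJ)/def2-SVP in the gas phase, and a barrier is counted from the minimum at the reactant end of the path. The calculation gives a barrier of 89.8 kcal/mol in electronic energy above the minimum at the reactant end of the path at ωB97M-V/def2-TZVP//B3LYP-D3(BJ)/def2-SVP in the gas phase. The other side of the saddle point is described by a reaction energy of 77.6 kcal/mol in electronic energy between the minima at the two ends of the path at ωB97M-V/def2-TZVP//B3LYP-D3(BJ)/def2-SVP in the gas phase. A check across functionals is available: on this one geometry the barrier in electronic energy above the minimum at the reactant end of the path in the gas phase comes to 80.8 kcal/mol at B3LYP-D3(BJ)/def2-SVP, 89.4 kcal/mol at M06-2X/def2-TZVP and 89.8 kcal/mol at ωB97M-V/def2-TZVP.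

The guesses can now be taken one by one. On the height of the saddle point, the blind forecast of 98.0 kcal/mol for the barrier in electronic energy above the minimum at the reactant end of the path at ωB97M-V/def2-TZVP//B3LYP-D3(BJ)/def2-SVP in the gas phase came out 8.2 kcal/mol too high. On its place along the path, the blind forecast that the transition state would be late holds: this is a late transition state. On the bond between the two hydrogens, the blind forecast of 0.95 Å for H5-H1 at the transition state came out 0.06 Å too long, which counts as a hit. On the bond from the methyl carbon to its hydrogen, the forecast of 1.55 Å for C1-H1 came out 0.37 Å too short.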